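The forecaster could see the two drawn structures, the list of bonds that change, the method and the medium; it could see no energy, no length and no bond order from the calculation. The reactant `O[C:3]([N:5]=[O:9])=[CH2:4]` is an open chain. C3 carries a hydroxy group, a methylene end C4 through a double bond, and the nitroso nitrogen N5, which is doubly bonded to O9. The product `O[C:3]1=[N:5][O:9][CH2:4]1` is a ring of four atoms made of C3, N5, O9 and C4. To get from one to the other, C4-O9 forms. C3-C4 drops to a single bond. C3-N5 rises to a double bond, and N5-O9 drops to a single bond. The whole change is unimolecular, and only one new bond is drawn.

The forecaster reasoned that the step is a four-electron ring closure in which the two chain ends would twist as they approach each other. It mistakenly thought that the hydroxy group on C3 would push electron density along the chain toward the nitroso group, and that this delocalisation should stabilise the open form; in fact the two groups are cross-conjugated, and the hydroxy group pushes density toward C4. The forecaster argued that breaking up the supposed delocalisation would add to the cost of closure. It reasoned further that a small ring with a double bond inside it would be costly to build, and that the new carbon-oxygen bond would be paid for with a nitrogen-oxygen pi bond. From this the forecaster expected a late transition state, with the ring shape already in place. The forming bond was expected to stand closer to its final length than to a mere contact. For the barrier, the forecaster judged that closures of this kind should be demanding, and that the supposedly stabilised open chain would make the climb steeper than in six-electron closures.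

The geometry of the saddle point comes next. In the optimised structure the reacting atoms form a ring of four atoms, and the motion across it belongs to a single imaginary frequency of 773i cm-1. The new contact appears as C4-O9 at 2.04 Å at the transition state, to be set beside C4-O9 at 1.45 Å at the product end of the path. On this distance, the blind forecast of 1.95 Å for C4-O9 at the transition state came out 0.09 Å too short, which counts as a hit.

How far have the bonds come at that point? One convention is needed for the answer: by bond order is meant the Wiberg bond order in the IAO basis, by charge the IAO charge, at B3LYP-D3(BJ)/def2-SVP. The forming bond shows a C4-O9 bond order of 0.60 at the transition state, and the former carbon-carbon double bond shows a C3-C4 bond order of 1.24. Around the nitrogen the calculation finds a C3-N5 bond order of 1.49 and an N5-O9 bond order of 1.33. The charges at the two chain ends can be followed as well: the methylene carbon carries -0.32 e on C4 at the reactant end of the path and -0.18 e on C4 at the transition state, while the nitroso oxygen carries -0.23 e on O9 at the reactant end of the path and -0.28 e on O9 at the transition state. As a measure of progress, C4-O9 stands at 57% of its change in bond order, and along the path the bonds change in one stage. Regarding the position of the saddle point on the path, the blind forecast that the transition state would be late does not hold: this is a central transition state.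

What remains is the energy. A word on conventions: energies are given in electronic energy at ωB97M-V/def2-TZVP//B3LYP-D3(BJ)/def2-SVP in the gas phase, unless something else is named, and a barrier is counted from the minimum at the reactant end of the path. Ring and open chain are separated by a reaction energy of -5.7 kcal/mol in electronic energy between the minima at the two ends of the path at ωB97M-V/def2-TZVP//B3LYP-D3(BJ)/def2-SVP in the gas phase. The climb to the saddle point is obtained as a barrier in electronic energy above the minimum at the reactant end of the path at ωB97M-V/def2-TZVP//B3LYP-D3(BJ)/def2-SVP in the gas phase that comes to 38.8 kcal/mol. The blind forecast of 33.0 kcal/mol for the barrier in electronic energy above the minimum at the reactant end of the path at ωB97M-V/def2-TZVP//B3LYP-D3(BJ)/def2-SVP in the gas phase came out 5.8 kcal/mol too low.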